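Exam question: how high is the barrier of the step `Br[C:2]([CH:4]=[CH2:6])=[CH2:8].Clc1cccc(C[CH:1]=[O:3])c1>>Clc1cccc(C[C@@H:1]2[CH2:8][C:2](Br)=[CH:4][CH2:6][O:3]2)c1`, and by how much does that number differ from one level of theory to another on the same structures?

Answer. Begin with the structures as drawn. In `Br[C:2]([CH:4]=[CH2:6])=[CH2:8]`, C2 carries the bromine atom, is double-bonded to the methylene end C8 and is joined by a single bond to C4, and C4 is double-bonded to the methylene end C6. In `Clc1cccc(C[CH:1]=[O:3])c1`, C1 is the aldehyde carbon, double-bonded to O3, and a methylene group links it to a benzene ring that bears a chlorine atom. In `Clc1cccc(C[C@@H:1]2[CH2:8][C:2](Br)=[CH:4][CH2:6][O:3]2)c1`, the bond C8-C1 forms and the bond C6-O3 forms, and these two new bonds close a ring of six atoms. C1-O3 drops to a single bond, C8-C2 drops to a single bond, C4-C6 drops to a single bond, and C2-C4 rises to a double bond. The bromine atom stays on C2.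

The step drawn here, read from left to right, is a hetero-Diels-Alder reaction of a diene with a heterodienophile.

The saddle point and the minima on both sides were optimised at B3LYP-D3(BJ)/def2-SVP in the gas phase. At that saddle point the reacting atoms form a ring of six atoms, and the shape is exo. Each other level here is a single point on those same structures. How high is the barrier, level by level? What reaction energy comes with each level? And how far does each barrier stand from the one at the geometry's own level?

Unless the sentence names something else, read every energy as electronic energy at B3LYP-D3(BJ)/def2-SVP in the gas phase and every barrier as measured from the separated molecules. For the structures as optimised, the calculation arrives at a barrier that comes to 17.1 kcal/mol above the separated molecules, in electronic energy at B3LYP-D3(BJ)/def2-SVP in the gas phase. The single points now come one by one, and the step opens with a barrier that comes to 25.4 kcal/mol above the separated molecules, in electronic energy at B3LYP/6-31G(d)//B3LYP-D3(BJ)/def2-SVP in the gas phase. Next in line stands a barrier that comes to 26.4 kcal/mol above the separated molecules, in electronic energy at B3LYP/def2-SVP//B3LYP-D3(BJ)/def2-SVP in the gas phase. Then comes a barrier that comes to 19.5 kcal/mol above the separated molecules, in electronic energy at M06-2X/6-31G(d)//B3LYP-D3(BJ)/def2-SVP in the gas phase. After it stands a barrier that comes to 23.9 kcal/mol above the separated molecules, in electronic energy at M06-2X/def2-TZVP//B3LYP-D3(BJ)/def2-SVP in the gas phase. The remaining single point yields a barrier that comes to 23.5 kcal/mol above the separated molecules, in electronic energy at ωB97M-V/def2-TZVP//B3LYP-D3(BJ)/def2-SVP in the gas phase.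

Now the energy between the two sides, in the same order. The optimised structures give a reaction energy that comes to -30.2 kcal/mol between the separate, relaxed molecules of the two sides, in electronic energy at B3LYP-D3(BJ)/def2-SVP in the gas phase. The single points open with a reaction energy that comes to -23.4 kcal/mol between the separate, relaxed molecules of the two sides, in electronic energy at B3LYP/6-31G(d)//B3LYP-D3(BJ)/def2-SVP in the gas phase. Next stands a reaction energy that comes to -23.2 kcal/mol between the separate, relaxed molecules of the two sides, in electronic energy at B3LYP/def2-SVP//B3LYP-D3(BJ)/def2-SVP in the gas phase. Then comes a reaction energy that comes to -36.2 kcal/mol between the separate, relaxed molecules of the two sides, in electronic energy at M06-2X/6-31G(d)//B3LYP-D3(BJ)/def2-SVP in the gas phase. After it stands a reaction energy that comes to -30.0 kcal/mol between the separate, relaxed molecules of the two sides, in electronic energy at M06-2X/def2-TZVP//B3LYP-D3(BJ)/def2-SVP in the gas phase. The remaining single point yields a reaction energy that comes to -29.9 kcal/mol between the separate, relaxed molecules of the two sides, in electronic energy at ωB97M-V/def2-TZVP//B3LYP-D3(BJ)/def2-SVP in the gas phase.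

That leaves the distance of each barrier from the reference, again in the same order. Taking the single points in turn, with B3LYP-D3(BJ)/def2-SVP as the reference, B3LYP/6-31G(d)//B3LYP-D3(BJ)/def2-SVP gives a barrier, counted from the separated molecules, that is 8.3 kcal/mol higher, in electronic energy in the gas phase. As for the dispersion term, at B3LYP-D3(BJ)/def2-SVP, in electronic energy, the D3(BJ) dispersion term lowers the barrier, counted from the separated molecules, by 9.3 kcal/mol. For the next single point, with B3LYP-D3(BJ)/def2-SVP as the reference, M06-2X/6-31G(d)//B3LYP-D3(BJ)/def2-SVP gives a barrier, counted from the separated molecules, that is 2.4 kcal/mol higher, in electronic energy in the gas phase. One step along, with B3LYP-D3(BJ)/def2-SVP as the reference, M06-2X/def2-TZVP//B3LYP-D3(BJ)/def2-SVP gives a barrier, counted from the separated molecules, that is 6.8 kcal/mol higher, in electronic energy in the gas phase. For the remaining single point, with B3LYP-D3(BJ)/def2-SVP as the reference, ωB97M-V/def2-TZVP//B3LYP-D3(BJ)/def2-SVP gives a barrier, counted from the separated molecules, that is 6.4 kcal/mol higher, in electronic energy in the gas phase.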